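`C/[CH:5]=[N+:6](/C)[O-:1].NC(=O)[CH:2]=[CH2:7]>>C[C@@H:5]1[N:6](C)[O:1][CH2:7][C@H:2]1C(N)=O`

`C/[N+:6]([O-:1])=[CH:5]/C1CC1.NC(=O)[CH:2]=[CH2:7]>>C[N:6]1[O:1][CH2:7][C@@H:2](C(N)=O)[C@@H:5]1C1CC1`

Read from left to right, both reactions drawn here are of one class: each is a 1,3-dipolar cycloaddition of a nitrone to an alkene.

The single change between the two structures lies on C5 of the nitrone: a methyl group in the methyl member, and in the cyclopropyl member a cyclopropyl group, attached through one carbon of its three-membered ring. This group stands directly on a reacting atom: C5 receives one of the new bonds. In each nitrone, C5 also carries one hydrogen and is doubly bonded to N6, which bears a formal positive charge, a methyl group and O1, the oxygen with the formal negative charge. The alkene is common to both members: it is acrylamide, in which C2 carries the carbamoyl group and is doubly bonded to C7, the terminal methylene carbon. In both members two bonds form, C5-C2 and O1-C7, and none breaks. C5-N6 drops to a single bond, and C2-C7 drops to a single bond. Each product is a neutral isoxazolidine, a saturated five-membered ring running through O1, C7, C2, C5 and N6. This ring carries a methyl group on N6, the carbamoyl group on C2, and on C5 the group that names the member.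

The barriers are given in electronic energy, all of them at B3LYP-D3(BJ)/def2-SVP; no lower barrier is named where the two lie within 1.0 kcal/mol; the two barriers have the same kind of zero: the separated molecules; the geometries come from the gas phase for both media. In the gas phase the calculation gives 3.2 kcal/mol for the methyl member and 2.0 kcal/mol for the cyclopropyl member, a gap of 1.2 kcal/mol with the cyclopropyl member as the lower. In a conductor-like polarizable continuum model of acetonitrile one finds a barrier of 8.3 kcal/mol for the methyl member and of 7.6 kcal/mol for the cyclopropyl member; the gap, 0.7 kcal/mol, is too close to call. Between the gas phase and the conductor-like model of acetonitrile the two barriers move by +5.1 kcal/mol (the methyl member) and +5.6 kcal/mol (the cyclopropyl member); the gap between the two, counted as the cyclopropyl member's barrier less the methyl member's, changes from -1.2 kcal/mol to -0.7 kcal/mol, by 0.5 kcal/mol. For the 211 pairs counted in this class, which 286 reactions make up, a gap moves by 0.5 kcal/mol in the median where a barrier moves by 3.0 kcal/mol (sizes alone), and by 1.0 kcal/mol or less in eight pairs of ten; counted over the 136 pairs whose gap is called in the gas phase: the same order in the conductor-like model of acetonitrile in 115, the other order in 2, too close to call in 19; this pair is among those counted. When a further pair of the class is taken up, the gap in the conductor-like model of acetonitrile is usually found within 1.0 kcal/mol of the gap in the gas phase; a barrier by itself moves by 3.0 kcal/mol in the median, at least twice as far as a gap (0.5 kcal/mol); how true the continuum model is lies outside these numbers. The gap of this pair moves by 0.5 kcal/mol, which lies within the 1.0 kcal/mol that covers eight cases of ten; the cyclopropyl member has the lower barrier in the gas phase; in the conductor-like model of acetonitrile the two are too close to call.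

How often such an estimate holds was counted on some computed cases of the class; for further cases it may hold less often.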